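Begin at the reactant end of the path and read what you are given: `C[N+:2](=[CH2:7])[N-:4]C(=O)C(F)(F)F.COC[CH:6]=[CH2:3]>>COC[C@@H:6]1[CH2:7][N:2](C)[N:4](C(=O)C(F)(F)F)[CH2:3]1`. As drawn, from left to right, this step is a 1,3-dipolar cycloaddition of an azomethine imine to an alkene.

Take the left partner atom by atom. N2 carries the positive charge and a methyl group; it is double-bonded to the methylene carbon C7 and single-bonded to N4. N4 carries the negative charge and an acyl group, a carbonyl bearing a trifluoromethyl group. The three atoms C7, N2 and N4 make up the dipole, with N2 as its middle atom. And the right partner? C6 and C3 are joined by a double bond, C3 is a terminal methylene, and C6 carries the methoxymethyl group.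

What has to change between left and right? Compare the drawings. C7-C6 forms and N4-C3 forms. C7-N2 drops to a single bond, and C6-C3 drops to a single bond. The drawn product holds a five-membered ring with its two nitrogens next to each other. Which atoms make up that ring? Read round it: C7, N2, N4, C3, C6, and back to C7. Where do the groups end up? The methyl group is on N2, the acyl group is on N4, and the methoxymethyl group is on C6.

That is all the drawing gives you. From here on the calculation speaks, and two conventions come with it. Unless something else is named, an energy here is an electronic energy at B3LYP-D3(BJ)/def2-SVP in the gas phase and a barrier is counted from the complex of the two partners. The bond orders are of Wiberg's kind, in the IAO basis.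

Watch two pairs of atoms, C7 with C6 and N4 with C3. How far apart do they stand, as computed, at the start of the stretch? The point at 2% of the stretch of the path in which the bonds change has an electronic energy at B3LYP-D3(BJ)/def2-SVP in the gas phase of 2.6 kcal/mol above the complex of the two partners, with 2.71 Å for C7-C6 (bond order 0.07), 2.57 Å for N4-C3 (0.08).

Where does the transition state lie? The transition state lies at 42% of the stretch of the path in which the bonds change. How high does it stand? The calculation finds a barrier that comes to 8.0 kcal/mol above the complex of the two partners, in electronic energy at B3LYP-D3(BJ)/def2-SVP in the gas phase. Beside it stands a barrier that comes to 12.2 kcal/mol above the complex of the two partners, in electronic energy at ωB97M-V/def2-TZVP//B3LYP-D3(BJ)/def2-SVP in the gas phase. The path has a single stage. Is this transition state early or late? Early or late is judged here by the bond orders: on average the two forming bonds have come 32% of their way at the transition state (early under 40%, late over 60%), which makes it early; the place on the way, in per cent of the stretch, is a second measure.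

What do C7-C6 and N4-C3 look like on the product side of the transition state? The point at 76% of the stretch of the path in which the bonds change has an electronic energy at B3LYP-D3(BJ)/def2-SVP in the gas phase of 7.6 kcal/mol below the complex of the two partners, with 1.70 Å for C7-C6 (bond order 0.85), 1.95 Å for N4-C3 (0.67). The point at 76% of that stretch is not the path's end: its energy stands 29.8 kcal/mol above the minimum at the product end of the path. The path has a reaction energy that comes to -37.4 kcal/mol between the minima at the two ends of the path, in electronic energy at B3LYP-D3(BJ)/def2-SVP in the gas phase.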